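`CCC/[C:1](C)=[S+:8]/[O-:7].C[C:5]#[CH:2]`

Five atoms make up the ring in which the bonds change: C1, S8 and O7 come from one reactant, C2 and C5 from the other. The sulfur-bearing reactant is `CCC/[C:1](C)=[S+:8]/[O-:7]`, an open-chain molecule in which C1 carries a methyl group and a propyl group and is drawn with a double bond to S8. S8 holds a formal positive charge and carries O7, which holds a formal negative charge. As drawn, the propyl group stands trans to O7 across that double bond, and the methyl group stands on the side of O7. The other reactant is propyne, `C[C:5]#[CH:2]`: C5 is the internal carbon of the triple bond and carries a methyl group, while C2 is the end carbon and carries a hydrogen.

Two new bonds form in the reaction: C1-C5 joins the carbon of the sulfur-bearing reactant to the methyl-bearing alkyne carbon, and O7-C2 joins the oxygen to the hydrogen-bearing alkyne carbon. C1-S8 drops to a single bond, and C5-C2 drops from a triple to a double bond. S8 and O7 are drawn singly bonded in reactant and product alike.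

The product, `CCC[C@@:1]1(C)[S:8][O:7][CH:2]=[C:5]1C`, is a neutral five-membered ring with no formal charges. Going round it, C1 is bonded to S8, S8 to O7, O7 to C2, C2 to C5, and C5 back to C1, with the ring double bond between C2 and C5. C1 keeps its methyl and propyl groups and is now a quaternary ring carbon, drawn as one configuration. C5 keeps its methyl group, which puts the two methyl groups on neighbouring ring carbons. C2 keeps its hydrogen and is bonded to O7. S8 has two neighbours in the ring and no substituent.

As drawn, this reaction is a 1,3-dipolar cycloaddition of a sulfine (a thiocarbonyl oxide) to an alkyne; a card of that class is counted over 33 such reactions that we have computed ourselves, each with a path that joins its two ends; all of them are computed here along the path that bonds the substituted carbon of the alkyne to the carbon end of the dipole, and vary in the group trans to the oxygen on the thiocarbonyl S-oxide's methyl-bearing carbon and in the group on the triple bond. The level is ωB97M-V/def2-TZVP//B3LYP-D3(BJ)/def2-SVP in the gas phase, the energies are electronic, and a barrier counts from the separated molecules. From 17.0 kcal/mol to 23.7 kcal/mol run the middle eight tenths of the card's barriers; the median of all is 19.5 kcal/mol. Tried on its own members, each left out in turn, the median of the others misses the calculated barrier by 1.9 kcal/mol on the mean; 64% of these estimates lie within two kcal/mol. The card's estimate for this reaction, made without it, comes to 19.5 kcal/mol. Computed for this reaction itself, the barrier is 27.8 kcal/mol. That lies over the upper end of the span of the card's middle eight tenths. The estimate came out 8.3 kcal/mol too low, a miss larger than the card's mean error of 1.9 kcal/mol. At the saddle point, C1-C5 measures 2.32 Å to 2.54 Å in eight of ten of the card's reactions, 2.42 Å by the card's estimate and 2.30 Å in the calculation; O7-C2 measures 1.90 Å to 2.04 Å in eight of ten of the card's reactions, 1.97 Å by the card's estimate and 2.06 Å in the calculation. By how far its bonds have changed, this is an early transition state.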